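What can anyone know of this step before a single number exists? A forecaster had the drawing and the list of changing bonds, and no number from the calculation. The step as drawn is `CC[C@@H:6]1[C:9](=O)[CH:8]=[C:1]1C>>CC/[CH:6]=[C:1](\C)[CH:8]=[C:9]=O`. The step drawn here, read from left to right, is an electrocyclic ring opening of a cyclobutenone to a vinylketene. On the left stands a four-membered ring of C6, C9, C8 and C1. C9 carries the carbonyl oxygen, C6 the ethyl group and C1 the methyl group, and C8 and C1 share the ring double bond. On the right the ring is open: C9-C6 breaks, C1-C6 rises to a double bond, C9-C8 rises to a double bond and C8-C1 drops to a single bond. The drawing tells nothing about how high the climb is, how long C9-C6 is at the top of it, or what the transition state looks like.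

So all three had to be reasoned out. The forecaster thought that the opened ring and the conjugated product should give a strong driving force. The forecaster reasoned that the forming ketene should stabilise C9 as it breaks away and should ease the barrier. The forecaster assumed that the ethyl and methyl groups would add little to that. The forecaster reasoned that a strong driving force should place the transition state early. The forecaster expected considerable stretching of the breaking bond before the new pi bonds overlap. The forecaster pictured C9-C6 stretched past a normal single bond and short of full separation.

Now the test, and energies need a convention: barriers are counted from the reactant at its lowest located minimum; unless something else is named they are given in electronic energy, in the gas phase, at PBE0-D3(BJ)/def2-TZVP//B3LYP-D3(BJ)/def2-SVP. What separates the two ends of the step? The calculation places them at a reaction energy of 2.1 kcal/mol in electronic energy between the separate, relaxed molecules of the two sides at PBE0-D3(BJ)/def2-TZVP//B3LYP-D3(BJ)/def2-SVP in the gas phase. At this level the step is less favourable than the forecast of a strong driving force implied. And how high is the climb between them? It comes out as a 27.4 kcal/mol barrier in electronic energy above the reactant at its lowest located minimum at PBE0-D3(BJ)/def2-TZVP//B3LYP-D3(BJ)/def2-SVP in the gas phase. The blind forecast of 27.0 kcal/mol for the barrier in electronic energy above the reactant at its lowest located minimum at PBE0-D3(BJ)/def2-TZVP//B3LYP-D3(BJ)/def2-SVP in the gas phase was 0.4 kcal/mol too low, which counts as a hit.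

How long is the breaking bond at the top? The optimised structures give C9-C6 at 1.57 Å at the reactant end of the path and C9-C6 at 2.11 Å at the transition state. The forecast of 2.05 Å for C9-C6 was 0.06 Å too short, which counts as a hit.

For the electrons one more convention is needed: charges are IAO charges and bond orders are Wiberg bond orders in the IAO basis, at B3LYP-D3(BJ)/def2-SVP. Start with the two ends of the breaking bond: C9 with a charge of 0.37 e at the reactant end of the path and C6 with a charge of -0.16 e. Next come C9 with a charge of 0.38 e at the transition state and C6 with a charge of -0.22 e. Is there any stop along the way? The path has a single stage. What do the four changing bonds look like at the top? The ring bond shows a C9-C6 bond order of 0.42 at the transition state. On the two sides of C8 stand a C9-C8 bond order of 1.36 and a C8-C1 bond order of 1.38, and the remaining bond has a C1-C6 bond order of 1.32. C9-C6 stands at 56% of its change in bond order. That leaves the position of the transition state on the path. The blind forecast that the transition state would be early does not hold: the transition state is central.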